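Two bonds have to be made in `C1COC([C:6]#[N+:2][S-:7])O1.[CH2:3]=[O:5]>>C1COC([C:6]2=[N:2][S:7][O:5][CH2:3]2)O1`, C6-C3 and S7-O5, and none has to be broken outright. On the left, C6, N2 and S7 form a chain, with a formal positive charge on N2 and a formal negative charge on S7. C6 also carries the ring with two oxygens. The partner is a carbonyl group, C3 doubly bonded to O5. C6-C3 joins the carbon end of the chain to the carbonyl carbon, and S7-O5 joins the sulfur end to the carbonyl oxygen. C6-N2 is drawn triple on the left and double on the right, and C3-O5 drops to a single bond. Both formal charges are gone on the right. The product holds two five-membered rings, one of them new.

The step drawn here, read from left to right, is a 1,3-dipolar cycloaddition of a nitrile sulfide to a carbonyl group. This way round is one of two ways in which these two partners could add; calculation alone does not settle which way such partners take in an experiment.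

How high does the saddle point between these two ends lie? Does the answer remain one number when the kind of energy changes, and when the zero of the count moves?

For what comes next, unless the sentence names something else, read every energy as electronic energy at ωB97M-V/def2-TZVP on geometries from B3LYP-D3(BJ)/def2-SVP in the gas phase and every barrier as measured from the separated molecules. The calculation finds a barrier of 13.1 kcal/mol in electronic energy above the separated molecules at ωB97M-V/def2-TZVP//B3LYP-D3(BJ)/def2-SVP in the gas phase. This is the bare electronic energy, and the other kinds can now be taken in turn. Zero-point energy is the next kind, which brings a barrier of 14.8 kcal/mol in electronic energy with zero-point energy above the separated molecules at ωB97M-V/def2-TZVP//B3LYP-D3(BJ)/def2-SVP in the gas phase. Enthalpy then gives a barrier of 13.7 kcal/mol in enthalpy above the separated molecules at ωB97M-V/def2-TZVP//B3LYP-D3(BJ)/def2-SVP in the gas phase. Free energy comes next, with a barrier of 26.2 kcal/mol in free energy (harmonic, 1 atm) above the separated molecules at ωB97M-V/def2-TZVP//B3LYP-D3(BJ)/def2-SVP in the gas phase.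

The treatment of low modes after Grimme gives each vibration an entropy between that of a harmonic oscillator and that of a free rotor, closer to the rotor the softer the vibration, while zero-point energy and enthalpy stay harmonic. That treatment yields a barrier of 26.3 kcal/mol in free energy (low modes after Grimme, 1 atm) above the separated molecules at ωB97M-V/def2-TZVP//B3LYP-D3(BJ)/def2-SVP in the gas phase. The standard state remains as the last choice among the kinds of energy. The harmonic treatment then gives a barrier of 24.3 kcal/mol in free energy (harmonic, 1 M) above the separated molecules at ωB97M-V/def2-TZVP//B3LYP-D3(BJ)/def2-SVP in the gas phase. With the low modes treated as above, the figure is a barrier of 24.4 kcal/mol in free energy (low modes after Grimme, 1 M) above the separated molecules at ωB97M-V/def2-TZVP//B3LYP-D3(BJ)/def2-SVP in the gas phase.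

All of these start from the separated molecules. The two partners also form a complex, a minimum at the reactant end of the path. That minimum serves as the second zero, which brings a barrier of 13.9 kcal/mol in electronic energy above the complex of the two partners at ωB97M-V/def2-TZVP//B3LYP-D3(BJ)/def2-SVP in the gas phase. Its companion among the free energies is a barrier of 17.2 kcal/mol in free energy (low modes after Grimme, 1 atm) above the complex of the two partners at ωB97M-V/def2-TZVP//B3LYP-D3(BJ)/def2-SVP in the gas phase.

How far apart do the two zeros lie? Counted from the complex of the two partners the barrier in electronic energy at B3LYP-D3(BJ)/def2-SVP in the gas phase is 3.2 kcal/mol higher than counted from the separated molecules. Keep basis-set superposition in mind: with a double-zeta basis, partners that sit close use each other's basis functions, so the complex and the saddle point both come out a few kcal/mol too low relative to the separated molecules.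

Where does the step lead? The step has a -19.5 kcal/mol reaction energy in electronic energy between the minima at the two ends of the path at B3LYP-D3(BJ)/def2-SVP in the gas phase. The path shows a -32.6 kcal/mol reaction energy in electronic energy between the minima at the two ends of the path at ωB97M-V/def2-TZVP//B3LYP-D3(BJ)/def2-SVP in the gas phase.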